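The bonds to name all lie in the four-membered ring of `CC(C)(C)O[C@H:8]1[C:1](C)=[C:7](C)[C:4]1=O>>CC(C)(C)O/[CH:8]=[C:1](\C)[C:7](C)=[C:4]=O`. C4-C8 breaks, and the ring opens at that point. C4-C7 rises to a double bond. C1-C8 rises to a double bond as well, and C7-C1 drops to a single bond.

The groups stay where they are. C4 keeps its oxygen, C1 and C7 each keep a methyl group, and C8 keeps its hydrogen and the tert-butoxy group. C8 is a stereocentre on the left of the arrow; on the right it is a carbon of an alkene with a drawn geometry.

The step drawn here, read from left to right, is an electrocyclic ring opening of a cyclobutenone to a vinylketene.

Four questions are open. How high is the barrier of this opening? From which point is it counted? How far does the number move with the level of theory? And where does the step end, measured from its start?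

The height comes first, and it needs a convention: unless something else is named, an energy here is an electronic energy at ωB97M-V/def2-TZVP on geometries from B3LYP-D3(BJ)/def2-SVP in the gas phase, and a barrier is counted from the reactant at its lowest located minimum. For the ring opening, the calculation finds a 27.4 kcal/mol barrier in electronic energy above the reactant at its lowest located minimum at ωB97M-V/def2-TZVP//B3LYP-D3(BJ)/def2-SVP in the gas phase.

That settles the height from one zero. The path has a starting point of its own, the minimum at its reactant end. What does the count give from there? The same saddle point stands at a 27.4 kcal/mol barrier in electronic energy above the minimum at the reactant end of the path at ωB97M-V/def2-TZVP//B3LYP-D3(BJ)/def2-SVP in the gas phase.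

Now keep the geometries and exchange the level. How far apart do the numbers lie? The barrier in electronic energy above the reactant at its lowest located minimum in the gas phase, always with the saddle point and the minima on both sides as optimised at B3LYP-D3(BJ)/def2-SVP, comes to 23.6 kcal/mol at B3LYP-D3(BJ)/def2-SVP, 26.2 kcal/mol at PBE0-D3(BJ)/def2-SVP, 27.5 kcal/mol at ωB97X-D/def2-TZVP and 27.4 kcal/mol at ωB97M-V/def2-TZVP.

Each of these levels can also be set against the one that produced the geometries. For the first comparison, in electronic energy in the gas phase, the change from B3LYP-D3(BJ)/def2-SVP to PBE0-D3(BJ)/def2-SVP//B3LYP-D3(BJ)/def2-SVP raises the barrier, counted from the reactant at its lowest located minimum, by 2.5 kcal/mol. For the second, in electronic energy in the gas phase, the change from B3LYP-D3(BJ)/def2-SVP to ωB97X-D/def2-TZVP//B3LYP-D3(BJ)/def2-SVP raises the barrier, counted from the reactant at its lowest located minimum, by 3.8 kcal/mol.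

One question remains: where does the opened chain stand relative to the ring? The step shows a reaction energy of 3.0 kcal/mol in electronic energy between the minima at the two ends of the path at B3LYP-D3(BJ)/def2-SVP in the gas phase. It also shows a reaction energy of 5.5 kcal/mol in electronic energy between the minima at the two ends of the path at ωB97M-V/def2-TZVP//B3LYP-D3(BJ)/def2-SVP in the gas phase.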